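`C[C:4]([O:5][C@H:1](C(N)=O)[CH:7]=[CH2:6])=[CH2:9]`

Six atoms carry all the change in this step: C1, O5, C4, C9, C6 and C7. In the starting ether `C[C:4]([O:5][C@H:1](C(N)=O)[CH:7]=[CH2:6])=[CH2:9]` they already stand in a row. O5 joins the carbinol carbon C1 to the vinyl-ether carbon C4. C4 holds the methylene end C9, and on the other side C1 holds the vinyl group with C7 and the methylene end C6. The primary amide group also sits on C1, and a methyl group sits on C4; neither takes part in the bond changes.

Reading the drawn structures through to `C[C:4](=[O:5])[CH2:9][CH2:6]/[CH:7]=[CH:1]/C(N)=O`, the bookkeeping is simple. C9-C6 forms between the two methylene ends. O5-C1 breaks. C4-O5 rises to a double bond, which gives the methyl ketone. C1-C7 rises to a double bond next to the amide group. C9-C4 drops to a single bond, and C7-C6 drops to a single bond. At the saddle point the reacting atoms form a ring of six atoms, and the optimised structure has it as a chair.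

The saddle point and the minima on both sides were optimised at B3LYP-D3(BJ)/def2-SVP. What does a chemist want from this? How high is the barrier, and how does that number differ when other levels are applied to the same set of structures? One convention comes before any energy: unless something else is named, an energy here is an electronic energy at B3LYP-D3(BJ)/def2-SVP in the gas phase, and a barrier is counted from the reactant at its lowest located minimum.

For the geometry's own level the result is a barrier of 23.9 kcal/mol in electronic energy above the reactant at its lowest located minimum at B3LYP-D3(BJ)/def2-SVP in the gas phase. Alongside it stands a reaction energy in electronic energy between the separate, relaxed molecules of the two sides at B3LYP-D3(BJ)/def2-SVP in the gas phase that comes to -22.7 kcal/mol.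

Now the next level by name. Here the calculation gives a barrier of 31.6 kcal/mol in electronic energy above the reactant at its lowest located minimum at M06-2X/def2-TZVP//B3LYP-D3(BJ)/def2-SVP in the gas phase. As for the shift, set against B3LYP-D3(BJ)/def2-SVP, M06-2X/def2-TZVP//B3LYP-D3(BJ)/def2-SVP raises the barrier, counted from the reactant at its lowest located minimum, by 7.8 kcal/mol, both in electronic energy in the gas phase. The ketone side comes with a reaction energy in electronic energy between the separate, relaxed molecules of the two sides at M06-2X/def2-TZVP//B3LYP-D3(BJ)/def2-SVP in the gas phase that comes to -20.1 kcal/mol.

Then the third level. The same step shows a barrier of 30.6 kcal/mol in electronic energy above the reactant at its lowest located minimum at ωB97M-V/def2-TZVP//B3LYP-D3(BJ)/def2-SVP in the gas phase, and the energy balance is a reaction energy in electronic energy between the separate, relaxed molecules of the two sides at ωB97M-V/def2-TZVP//B3LYP-D3(BJ)/def2-SVP in the gas phase that comes to -22.1 kcal/mol. Set against B3LYP-D3(BJ)/def2-SVP, ωB97M-V/def2-TZVP//B3LYP-D3(BJ)/def2-SVP raises the barrier, counted from the reactant at its lowest located minimum, by 6.7 kcal/mol, both in electronic energy in the gas phase.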